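The groups on the reacting atoms can be read straight off the drawn reaction: `O=c1o[cH:5][cH:8][cH:7][cH:1]1.C[C:4](c1ccc(F)cc1)=[CH2:6]>>C[C@@:4]1(c2ccc(F)cc2)[C@H:5]2OC(=O)[C@H:1]([CH:7]=[CH:8]2)[CH2:6]1`. As drawn, from left to right, this step is a Diels-Alder reaction of a 2-pyrone with an alkene. The pyrone is a six-membered ring in which the ring oxygen and a carbonyl carbon sit side by side, and the other four ring carbons run in a row: C5, C8, C7, C1. The two ends of that row differ. C5 carries one hydrogen and is bonded to the ring oxygen. C1 carries one hydrogen and is bonded to the carbonyl carbon. The inner carbons, C8 and C7, carry one hydrogen each. As drawn, this stretch has double bonds at C8-C5 and C1-C7, with a single bond at C7-C8 between them.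

The alkene has two unlike ends as well. C6 is a methylene end with two hydrogens. C4 has no hydrogen: it bears a methyl group and a phenyl ring with fluorine in the para position.

Two bonds form. C1-C6 forms between the carbon next to the carbonyl and the methylene end, and C5-C4 forms between the carbon next to the ring oxygen and the substituted alkene carbon. C1-C7, C8-C5 and C6-C4 each drop to a single bond, and C7-C8 rises to a double bond. The product has a new ring of six carbons, C1, C6, C4, C5, C8 and C7, and the oxygen and carbonyl carbon of the old lactone now bridge C5 and C1. C4 is now a quaternary carbon that keeps its methyl and aryl groups.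

Barriers from the separated molecules, in electronic energy, in the gas phase, on geometries optimised at B3LYP-D3(BJ)/def2-SVP. +4.8 kcal/mol: by so much this step's barrier moves from B3LYP-D3(BJ)/def2-SVP, 16.4 kcal/mol, to ωB97M-V/def2-TZVP, 21.2 kcal/mol. Among the 31 steps of its class computed alike the median move is +4.8 kcal/mol; between +3.9 kcal/mol and +6.6 kcal/mol lie eight of ten: this step lies inside that span. In eight of ten or more of these steps the class's median, added to the barrier at B3LYP-D3(BJ)/def2-SVP, gave the barrier at ωB97M-V/def2-TZVP to within 1.8 kcal/mol: on a next step of the class computed alike allow for that much. For this step too the sum came within the allowance: 21.2 kcal/mol, 0.0 kcal/mol from its barrier at ωB97M-V/def2-TZVP.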